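Which bonds have to be made and which have to be broken in `CCC[C:8]([CH:6]=[CH2:4])=[N+:7]=[N-:2]>>CCC[C:8]1=[CH:6][CH2:4][N:2]=[N:7]1`? Start with the labels. C4-N2 forms, and that is the one new bond of the step. And what breaks? None of the bonds goes: every pair of atoms linked in the reactant is still linked in the product.

As drawn, from left to right, this step is a 1,5-electrocyclisation of a vinyldiazo compound to a 3H-pyrazole.

Now take the reactant atom by atom. What does C8 carry? It has three neighbours and no hydrogen: a propyl chain, the vinyl group and the diazo group. The vinyl group is C6 and C4, joined by a double bond, with one hydrogen on C6 and two on C4, so C4 is a terminal methylene. The diazo group is N7 and N2. N7 is the inner nitrogen, bound to C8, with a formal plus charge; N2 is the outer nitrogen, with a formal minus charge and no other neighbour.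

You can trace the chain from one end to the other: C4, C6, C8, N7, N2. Its two end atoms, C4 and N2, are the pair that become bonded. What does that make? C4-N2 closes a ring of five atoms, and the product has no formal charges left.

What becomes of the double bonds? C4-C6 and C8-N7 each drop to a single bond, and C6-C8 rises to a double bond. N7-N2 is drawn as a double bond on both sides of the arrow. In the product, then, C4 is a ring methylene between C6 and N2, and C6 keeps its one hydrogen.

Does any hydrogen move? You can count them: two on C4 and one on C6 on both sides, and none on C8, N7 or N2. One molecule goes in, one comes out, and the two are isomers.

And what do the reacting atoms bear? C4 bears its two hydrogens, and N2 bears nothing at all. The one group other than hydrogen on the chain is the propyl group on C8, next to C6 and N7, and it stays on C8, the ring carbon bound to N7.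

Counted from the minimum at the reactant end of the path, the energies are electronic, at B3LYP-D3(BJ)/def2-SVP in the gas phase; how far a bond has come is measured by the share made of its change in Wiberg bond order from end to end of the path. This step's barrier is 24.3 kcal/mol and its reaction energy -8.5 kcal/mol. The saddle point in numbers: C4-N2 2.22 Å (bond order 0.45). 39%: so far the forming bond has come at the saddle point; over 58 steps of the class, computed alike, the median is 41%, and the middle eight tenths run from 38% to 43%: this step lies at the lower edge of that span, within a point of its end. Of these steps the half with a reaction energy of -2.4 kcal/mol or under has its saddle points at a median of 40%, the other half at 42%: in this class the bonds have come less far at the saddle points of the steps with the lower reaction energies; this step is of the half with the lower reaction energies. The 87 classes computed alike, cut in three by their median reaction energies: in the most downhill third (-107.9 kcal/mol to -31.5 kcal/mol) the classes' saddle points lie at a median of 27%, in the middle third at 39%, in the third at the uphill end (-9.5 kcal/mol to +39.7 kcal/mol) at 51%; this step's class, at -2.4 kcal/mol, is of the last third; for related steps textbooks know this direction, the more downhill the earlier the saddle point, as the Hammond postulate. Within 3 points of the median of this step's class: there lie eight of ten or more of its steps, and so much a next step of the class has to allow for; less far the lower that next step's reaction energy. On the same geometries the more reliable ωB97M-V/def2-TZVP gives this step a reaction energy of -15.8 kcal/mol. At ωB97M-V/def2-TZVP the median reaction energy for this step's class would be about -9 kcal/mol in place of -2.4 kcal/mol.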